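Read off `N#C[C@@H:9]1C[N:3]1[CH3:6]>>N#C[C:9]1=[N+:3]([CH2-:6])C1.[H][H]` as drawn: C9 carries a cyano group and H9, and N3 carries the methyl carbon C6, which holds H6. A class here gathers steps in which the same bonds change; in this step a hydrogen-hydrogen bond forms, two carbon-hydrogen bonds break and a carbon-nitrogen single bond becomes a double bond; its fellow members are steps that start from one molecule, from two public data sets, recomputed here. Of a structure only the changing bonds, and which of them have an atom in common, decide on membership; 7 non-hydrogen atoms is the largest member's size. The reactant, a single molecule, contains a three-membered ring of one nitrogen and two carbons. N3 and C9 are neighbours in that ring, and the third member is an unlabelled methylene carbon bonded to both. C9 is the drawn stereocentre, with four different neighbours: H9, the cyano carbon, N3 and the ring methylene carbon. The two carbon-hydrogen bonds that are lost sit on different carbons: C9-H9 breaks at the ring, and C6-H6 breaks at the methyl group. H9 and H6 are joined by the new bond H6-H9 and appear as the second product, `[H][H]`, dihydrogen. The other product is `[CH2-:6][N+:3]1=[C:9](C#N)C1`. Its cyano-bearing ring carbon has a double bond to the ring nitrogen, and that nitrogen bears a formal positive charge. C6 is now a methylene end with two hydrogens and a formal negative charge. B3LYP-D3(BJ)/def2-SVP, gas phase, for energies, geometries and harmonic frequencies alike; in this class one molecule passes through the saddle point, and both barriers count from the minimum at the reactant end of the path. Vibrations keep half a quantum each even at absolute zero: the zero-point energy; its change on the way to the saddle point goes into the barrier. The electronic barrier of this step, 77.4 kcal/mol, becomes 72.0 kcal/mol with zero-point energy: the correction amounts to -5.4 kcal/mol. The class is counted over 40 steps: their median correction is -6.0 kcal/mol, and four in five of them fall between -6.4 kcal/mol and -5.3 kcal/mol; the step told here lies inside that range. With only the electronic barrier of a further step in hand: take off 6.0 kcal/mol, keep 0.7 kcal/mol as margin; at least four of five counted steps lay inside. 77.4 kcal/mol less 6.0 kcal/mol leaves 71.4 kcal/mol; computed: 72.0 kcal/mol; the gap, 0.6 kcal/mol, lies inside the margin. B3LYP-D3(BJ)/def2-SVP puts this step's electronic barrier too low: on the same geometries ωB97M-V/def2-TZVP gives 87.8 kcal/mol.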